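Let us put the step on the board: `O(C[CH:1]=[CH2:4])c1[c:2]c(ccc1/C=N/NC=O)NS(=O)(=O)c1ccc(cc1)-c1ccccc1>>N(S(=O)(c1ccc(cc1)-c1ccccc1)=O)c1ccc(c2OC[C@H:1]([CH2:4])[c:2]12)/C=N/NC=O`. We see C2 as the radical centre of the ring, flanked by the ring carbon that bears the allyloxy oxygen and the ring carbon that bears the sulfonamide nitrogen. That nitrogen carries the biphenyl sulfonyl group, and the formyl hydrazone chain stands on the ring carbon next to the allyloxy carbon. On the allyl group, C1 is the internal alkene carbon, joined to the oxygen through one methylene group, and C4 is the terminal methylene end.

In kind, the step is a five-membered ring closure by an aryl radical on an allyl group. In the product C1-C2 forms, and C4-C1 becomes a single bond, with the radical drawn on C4.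

The forecaster reasoned that an aryl radical would be very reactive, with its unpaired electron in an in-plane orbital. It reasoned that a strong new carbon-carbon bond would cost only the alkene pi bond. The short tether should hold the alkene close to the radical orbital, so the forecaster expected a low barrier and an early transition state. The forecaster assumed that freezing the rotations of the allyl chain would add an entropic penalty to the barrier. An early transition state should keep the forming bond long, but the forecaster thought that the tether would limit the separation of the two carbons.

We begin the geometry on the alkene, with a C4-C1 separation of 1.32 Å at the path's reactant end. Next we write down C1-C2 at 2.36 Å at the saddle, alongside C4-C1 at 1.34 Å at the saddle. On the other side of the board go C1-C2 at 1.52 Å at the product end, and C4-C1 at 1.48 Å at the path's end. For the forming bond, the blind guess of 2.32 Å for C1-C2 in the transition structure was 0.04 Å too short.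

Now we turn to the energies: barriers count from the reactant-side minimum, in gas-phase free energy (low modes after Grimme, 298 K, 1 atm). The source of both energies and geometries is a neural network potential named OrbMol v2. On the board goes a barrier that comes to 1.8 kcal/mol. The blind forecast of 6.0 kcal/mol for the barrier was 4.2 kcal/mol too high. Our final entry is a reaction energy that comes to -35.0 kcal/mol between the minima at either end. The path started from a single initial conformer. The potential was built to copy ωB97M-V with def2-TZVPD.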